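Student: Which bonds change in this step, and how far is its barrier corrected?

Tutor: In `COC(=O)[c:9]1[n:8][n:7][cH:5][n:1][n:4]1.c1ccc([C:3]#[CH:6])nc1>>COC(=O)[C@:9]12[N:8]=[N:7][C@H:5]([N:1]=[N:4]1)[C:3](c1ccccn1)=[CH:6]2`, a methyl ester group sits on C9, a hydrogen on C5, a pyridine ring on C3 and a hydrogen on C6. The step drawn here, read from left to right, is a Diels-Alder reaction of an azine with an alkyne.

The azine is `COC(=O)[c:9]1[n:8][n:7][cH:5][n:1][n:4]1`, a six-membered ring of C9, N8, N7, C5, N1 and N4, with its two carbons opposite each other. The carbonyl carbon of the ester group is joined directly to C9. The alkyne is `[CH:6]#[C:3]c1ccccn1`. Its triple bond C6-C3 ends in the hydrogen on C6, and C3 is joined to the pyridine carbon next to the pyridine nitrogen.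

Two bonds form: C9-C6 links the ester-bearing ring carbon to the hydrogen-bearing end of the alkyne, and C5-C3 links the hydrogen-bearing ring carbon to the pyridine-bearing end. Within the azine ring, C9-N4, C9-N8, N1-C5 and N7-C5 each drop to a single bond, while N4-N1 and N8-N7 each rise to a double bond. C6-C3 changes from a triple bond to a double bond.

New in the product, `COC(=O)[C@:9]12[CH:6]=[C:3](c3ccccn3)[C@H:5]([N:7]=[N:8]1)[N:1]=[N:4]2`, is a bicyclic cage in which three two-atom bridges link C9 and C5. C9 now bears the ester group, N4, N8 and C6; C5 bears its hydrogen, N1, N7 and C3.

The two barriers are taken from the separated molecules; one level serves throughout, B3LYP-D3(BJ)/def2-SVP in the gas phase, for geometries and harmonic frequencies too; in this class two molecules meet at the saddle point. The energy that vibrations keep at absolute zero, the zero-point energy, differs between starting point and saddle point: that difference is added to the electronic barrier. On this step a correction of +0.9 kcal/mol links the electronic barrier, 8.1 kcal/mol, to the barrier with zero-point energy, 9.0 kcal/mol. The median of the corrections over 182 counted steps of this class is +1.1 kcal/mol; between +0.8 kcal/mol and +1.5 kcal/mol lie four of five; the step told here lies inside that range. The electronic barrier of a further step, raised by 1.1 kcal/mol, estimates the barrier with zero-point energy; the margin, 0.4 kcal/mol, was enough for at least four in five counted steps. The rule's answer for this step is 9.2 kcal/mol, the calculated barrier 9.0 kcal/mol; they part by 0.2 kcal/mol: inside the margin.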